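`Br[C:2]#[N+:8][O-:7].COC(=O)[C:3](Cl)=[CH2:4]`

Five atoms carry everything that happens here: C2, N8 and O7 of the first partner, C3 and C4 of the second. A careful reader begins by checking what these atoms are. In `Br[C:2]#[N+:8][O-:7]` the carbon C2 bears bromine and is drawn with a triple bond to N8, which has a formal positive charge; O7, at the other end, has the formal negative charge. In `COC(=O)[C:3](Cl)=[CH2:4]` the carbon C3 bears chlorine and the methyl ester group, and C4 is a plain methylene end. The product `COC(=O)[C@:3]1(Cl)[C:2](Br)=[N:8][O:7][CH2:4]1` is a ring of five members as drawn. C2-C3 forms and O7-C4 forms. C2-N8, drawn triple at the start, is drawn double in the product, and C3-C4 drops to a single bond. The bromine, the chlorine and the ester group stay on their carbons throughout.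

What has to be known? How high is the climb? Where on the path does its top lie? Do the two new bonds change in one stage or in two? And how far has each of them come at the top?

Every one of these questions needs a yardstick, and it has to be fixed in advance. For the bonds, bond orders are Wiberg bond orders in the IAO basis. For the energies, barriers are counted from the complex of the two partners; unless something else is named they are given in electronic energy, in the gas phase, at B3LYP-D3(BJ)/def2-SVP.

Start at the reactant end and look at the two gaps that are to close, carbon to carbon on one side of the ring and oxygen to carbon on the other. In the calculation, 24% into the stretch of the path in which the bonds change, the electronic energy at B3LYP-D3(BJ)/def2-SVP in the gas phase stands at 11.3 kcal/mol above the complex of the two partners; C2-C3 is 2.40 Å long (bond order 0.15), O7-C4 is 2.28 Å long (0.18).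

Is that already the top? The next thing to ask for is the position of the saddle point itself. On the computed path, the transition state comes at 34% of the stretch of the path in which the bonds change. At this place the reacting atoms form a ring of five atoms, with the ester carbonyl group s-cis to the reacting C3-C4 double bond. What does the position mean in terms of bonding? Judged by how far the bond changes have come, the transition state is early.

Now the height. The path's own top gives a barrier in electronic energy above the complex of the two partners at B3LYP-D3(BJ)/def2-SVP in the gas phase that comes to 12.3 kcal/mol. A sceptic asks at once for a second opinion on the same geometry, and the single-point energy yields a barrier in electronic energy above the complex of the two partners at ωB97M-V/def2-TZVP//B3LYP-D3(BJ)/def2-SVP in the gas phase that comes to 14.9 kcal/mol.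

How do the two new bonds stand to one another at the saddle point? As the bond orders have it, O7-C4 and C2-C3 are about equally far along at the transition state. The midpoints of the two changes can be asked for as well: C2-C3 is half changed at 53% of the stretch of the path in which the bonds change, and O7-C4 is half changed at 51% of that stretch. As for the shape of the whole course, along the path the bonds change in one stage.

What remains is the product end. The things to look at there are again the two new links of the ring, and with them the energy. Close to the end of the computed path, 99% into the stretch of the path in which the bonds change, the electronic energy at B3LYP-D3(BJ)/def2-SVP in the gas phase stands at 31.7 kcal/mol below the complex of the two partners; C2-C3 is 1.60 Å long (bond order 0.92), O7-C4 is 1.55 Å long (0.88).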